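The forecaster could see the two structures, the bonds that change, the level, the medium and what was asked. It could see no number: no energy of any point on the path, no distance, no bond order.

The reaction as drawn is `C[N+:9](=[CH2:1])[CH2-:5].COC[CH:2]=[CH2:8]>>COC[C@H:2]1[CH2:5][N:9](C)[CH2:1][CH2:8]1`. The step drawn here, read from left to right, is a 1,3-dipolar cycloaddition of an azomethine ylide to an alkene. Partner A is `[CH2:1]=[N+:9]([CH2-:5])C`, which bears C1, C5 and N9, and partner B is `[CH2:8]=[CH:2]COC`, which bears C2 and C8. In partner A, C1 and C5 both stand on N9, which also bears a methyl group; as drawn, C1 carries the double bond to N9 and C5 the formal negative charge. In partner B, C2 bears the methoxymethyl group and C8 is a bare methylene end. Two bonds form, C1-C8 and C5-C2, and they close a five-membered ring of C1, C8, C2, C5 and N9. C1-N9 drops to a single bond, and so does C8-C2. The saddle point under study is the endo one, and its five reacting atoms form a ring.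

From these structures the forecaster reasoned toward a barrier. It reasoned that an ylide without a stabilising electron-withdrawing group would be a very reactive dipole. It thought that the alkene would be essentially unactivated, with only a weakly donating ether arm. The forecaster argued that such a pair should have a small frontier-orbital gap. That gap should be governed by the filled orbital of the ylide donating into the empty orbital of the alkene, and the barrier should be low.

The forecaster reasoned that a strongly exothermic step with so reactive a dipole should pass through an early transition state, with both forming bonds still long. It assumed that the two ends of the ylide would be electronically equivalent. Any difference between the forming bonds would then have to come from the alkene. The forecaster expected C8 to be the more accessible carbon, and it expected C1-C8 to be the more advanced bond. C5-C2 should trail at the substituted carbon. The forecaster concluded that C1-C8 would be the shorter of the two at the saddle point and that C5-C2 would be the longer.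

The calculation comes next, and with it a convention. Unless something else is named, an energy here is an electronic energy at PBE0-D3(BJ)/def2-TZVP on geometries from B3LYP-D3(BJ)/def2-SVP in the gas phase and a barrier is counted from the separated molecules.

How high is the saddle point? Two figures describe it. The first is a barrier of 2.0 kcal/mol at PBE0-D3(BJ)/def2-TZVP//B3LYP-D3(BJ)/def2-SVP in the gas phase, in electronic energy, above the complex of the two partners. The second is a barrier of -3.1 kcal/mol at PBE0-D3(BJ)/def2-TZVP//B3LYP-D3(BJ)/def2-SVP in the gas phase, in electronic energy, above the separated molecules. The blind forecast of 9.0 kcal/mol for the barrier in electronic energy above the separated molecules at PBE0-D3(BJ)/def2-TZVP//B3LYP-D3(BJ)/def2-SVP in the gas phase lies 12.1 kcal/mol over the calculated value. The minus sign means that the saddle point lies below the separated molecules, which first bind to a complex 5.1 kcal/mol below them. Over the whole step, the calculation arrives at a reaction energy of -76.0 kcal/mol at PBE0-D3(BJ)/def2-TZVP//B3LYP-D3(BJ)/def2-SVP in the gas phase, in electronic energy, between the separate, relaxed molecules of the two sides.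

Now the geometry of the saddle point, one forming bond at a time. The optimised structure has a C1-C8 distance of 2.49 Å at the transition state. The forecast of 2.22 Å for C1-C8 is 0.27 Å shorter than the calculated value. The other forming bond comes in with a C5-C2 distance of 2.51 Å. The forecast of 2.38 Å for C5-C2 is 0.13 Å shorter than the calculated value and counts as a hit. For scale, the finished bonds come to a C1-C8 distance of 1.54 Å at the product end of the path and a C5-C2 distance of 1.57 Å.

What does it cost to bring the two partners into these shapes? The electronic distortion energy of partner A at B3LYP-D3(BJ)/def2-SVP in the gas phase, 5.2 kcal/mol, and that of partner B, 5.0 kcal/mol, are about the same. Opposite that entry stands an electronic interaction energy of -16.2 kcal/mol between the two distorted partners at the transition state at B3LYP-D3(BJ)/def2-SVP in the gas phase.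

The remaining question concerns the electronic structure of the saddle point. Charges are IAO charges and bond orders are Wiberg bond orders in the IAO basis, at B3LYP-D3(BJ)/def2-SVP. The two new contacts show a C1-C8 bond order of 0.25 at the transition state and a C5-C2 bond order of 0.24. The bonds of the old framework show a C1-N9 bond order of 1.35, an N9-C5 bond order of 1.34 and a C8-C2 bond order of 1.69. The path runs in one stage, and along the path C1-C8 and C5-C2 change together. At the transition state, C1-C8 and C5-C2 are about equally far along, and the structure carries a synchronicity of 0.98 at the transition state. Bond by bond, C1-C8 has covered 22% of the way to its product bond order at the transition state, and C5-C2 has covered 21% of the way to its product bond order. On average the two forming bonds stand at 21% of their change in bond order. As to position along the path, the blind forecast that the transition state would be early holds: the transition state is early.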